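Question: for the fragmentation `C[C:5]([C:1](N)=[C:4]=[CH2:7])=[CH2:6]>>C[C:5]#[CH:6].N[C:1]#[C:4][CH3:7]`, how high is the barrier, how long are the two bonds to the migrating hydrogen at the transition state, and where on the path does that transition state lie?

The forecaster's first thought was that the step would run through a ring of six atoms made of H6, C6, C5, C1, C4 and C7. The drawn structures show what has to happen in that ring. H6 leaves C6, where H6-C6 breaks, and arrives at the terminal allene carbon C7, where C7-H6 forms. The single bond C1-C5 breaks and splits the reactant `[CH2:7]=[C:4]=[C:1](N)[C:5](=[CH2:6])C` into two pieces, `[CH:6]#[C:5]C` and `[CH3:7][C:4]#[C:1]N`. C5-C6, drawn double, is drawn triple in the one product. C1-C4, drawn double, is drawn triple in the other, and C7 ends as a methyl carbon.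

The forecaster reasoned that the amino group on C1 should push its lone pair toward the developing triple bond. It expected this to bring the barrier down somewhat against a bare hydrocarbon. The forecaster judged the methyl group on C5 to be a spectator. The forecaster argued that the step should be costly all the same, since a carbon-carbon single bond between two unsaturated carbons would have to be cleaved and a strongly held vinylic hydrogen moved. It thought that C7 would have to swing toward a tetrahedral shape to accept the hydrogen. The forecaster assumed that two separate alkynes would share no conjugation, so the step should be uphill in electronic energy. From that the forecaster inferred a high barrier and a late transition state. It expected the hydrogen to sit in a nearly symmetric transfer, with the forming bond to C7 guessed somewhat longer than the breaking bond to C6.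

Now the geometry. At the saddle point the calculation gives lengths of 1.27 Å for C7-H6 and 1.49 Å for H6-C6 and 2.23 Å for C1-C5 at the transition state. The guess that the forming bond to C7 would be longer than the breaking bond to C6 did not hold. For scale, the path starts with H6-C6 at 1.09 Å at the reactant end of the path and C1-C5 at 1.49 Å. The saddle point has a single imaginary frequency of 861i cm-1, and of the stretching of the three forming and breaking bonds in the imaginary mode, H6-C6 makes up 56%.

How far have the bonds changed? Here bond orders are Wiberg bond orders in the IAO basis and charges are IAO charges, at B3LYP-D3(BJ)/def2-SVP. By that measure the three forming and breaking bonds have made 65% of their change in bond order on average at the transition state, and the calculation gives a synchronicity of 0.97 at the transition state. As for the course of the reaction, the path has a single stage.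

The energies come next, and what follows is electronic energy at ωB97M-V/def2-TZVP on geometries from B3LYP-D3(BJ)/def2-SVP in the gas phase wherever nothing else is named, with each barrier counted from the minimum at the reactant end of the path. The calculation gives a reaction energy of 37.1 kcal/mol in electronic energy between the minima at the two ends of the path at ωB97M-V/def2-TZVP//B3LYP-D3(BJ)/def2-SVP in the gas phase. The climb to the saddle point comes out as a barrier of 78.0 kcal/mol in electronic energy above the minimum at the reactant end of the path at ωB97M-V/def2-TZVP//B3LYP-D3(BJ)/def2-SVP in the gas phase.

The guesses can now be taken one at a time. On the height of the climb: the blind forecast of 54.0 kcal/mol for the barrier in electronic energy above the minimum at the reactant end of the path at ωB97M-V/def2-TZVP//B3LYP-D3(BJ)/def2-SVP in the gas phase came out 24.0 kcal/mol too low. On the bond to C7: the blind forecast of 1.42 Å for C7-H6 at the transition state came out 0.15 Å too long, which counts as a hit. On the bond to C6: the forecast of 1.38 Å for H6-C6 came out 0.11 Å too short, which counts as a hit. On the place of the saddle point along the path: the blind forecast that the transition state would be late holds: this is a late transition state.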